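`C[C:1]#[C:4]C.N#CC[S:3][OH:6]>>C/[CH:1]=[C:4](\C)[S@@:3](CC#N)=[O:6]`

`C[C:1]#[C:4]C.Fc1c(F)c(F)c([S:3][OH:6])c(F)c1F>>C/[CH:1]=[C:4](\C)[S@:3](c1c(F)c(F)c(F)c(F)c1F)=[O:6]`

Each of the two reactions drawn here, read from left to right, is a syn addition of a sulfenic acid to an alkyne over five centres, giving the vinyl sulfoxide.

The alkyne is the same in both reactions: a triple bond between C1 and C4, with a methyl group on each of those two carbons. The other partner is a sulfenic acid in both, with a sulfur, S3, bonded to an oxygen, O6, that carries the hydrogen H6. The bond changes are also shared. Two bonds form, C1-H6 and C4-S3, and O6-H6 breaks. C1-C4 is drawn triple in the alkyne and double in the product, and S3-O6 is drawn single in the sulfenic acid and double in the product.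

The one thing changed is the group on S3. In the cyanomethyl member, that group is a methylene carbon bearing a cyano group. In the pentafluorophenyl member, it is a benzene ring: one ring carbon is the point of attachment, and each of the other five carries a fluorine. In each member the group is attached directly to S3, an atom that gains a bond in the reaction.

Each product is a vinyl sulfoxide. C1 bears the former H6 and a methyl group, and C4 bears a methyl group and S3. S3 keeps O6 and its own group, cyanomethyl in one product and pentafluorophenyl in the other.

Electronic energy and the gas phase apply to every barrier here; the zero of both barriers is the separated molecules; which barrier is the lower is said only for gaps over 1.0 kcal/mol; the geometries come from B3LYP-D3(BJ)/def2-SVP for both levels. The cyanomethyl member's barrier stands at 19.4 kcal/mol and the pentafluorophenyl member's at 20.6 kcal/mol at B3LYP/def2-SVP; the gap is 1.2 kcal/mol, and the lower barrier is the cyanomethyl member's. At B3LYP-D3(BJ)/def2-SVP the barrier is 12.1 kcal/mol for the cyanomethyl member and 12.9 kcal/mol for the pentafluorophenyl member; at 0.8 kcal/mol apart the two are too close to call. With the change of level the cyanomethyl member's barrier moves by -7.3 kcal/mol and the pentafluorophenyl member's by -7.7 kcal/mol; taken as the pentafluorophenyl member's barrier less the cyanomethyl member's, the gap is +1.2 kcal/mol at B3LYP/def2-SVP and +0.8 kcal/mol at B3LYP-D3(BJ)/def2-SVP, a move of 0.4 kcal/mol. With 274 pairs of 197 reactions of this class counted, a gap moves by 0.5 kcal/mol in the median where a barrier moves by 6.4 kcal/mol (sizes alone), and by 1.0 kcal/mol or less in eight pairs of ten; 125 of the pairs have a gap that is called at B3LYP/def2-SVP: at B3LYP-D3(BJ)/def2-SVP the order is kept in 93 of these, turned round in 1 and too close to call in 31; this pair is one of those counted. For a further pair of this class, the gap at B3LYP-D3(BJ)/def2-SVP is usually found within 1.0 kcal/mol of the gap at B3LYP/def2-SVP; a single barrier is another matter: its median move, 6.4 kcal/mol, is at least twice the gap's, 0.5 kcal/mol; these numbers leave aside how near either level comes to the truth. Here the gap moves by 0.4 kcal/mol, which is within the allowance of 1.0 kcal/mol; the pair's order, called at B3LYP/def2-SVP, comes too close to call at B3LYP-D3(BJ)/def2-SVP.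

How often such an estimate holds was counted on some computed cases of the class; for further cases it may hold less often.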